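What happens when the isopropyl radical meets this substrate, and how high is the barrier?

Let us read the drawing: `[C@H]12[C@@H](C=C([C@@H](C)CC1)CCC(=O)C)OC([C:8]2=[CH2:2])=O.C[CH:7]C>>C1[C@H]2OC(=O)[C:8]([C@@H]2CC[C@@H](C=1CCC(C)=O)C)[CH2:2][CH:7](C)C`. On the left, C2 is a methylene carbon with two hydrogens, joined by a double bond to C8. C8 carries the carbonyl carbon of the ester group and a ring carbon. C7 is the radical carbon of the isopropyl radical, and it bears two methyl groups. One bond forms, C2-C7, and C2-C8 becomes a single bond. In the product, C8 carries the unpaired electron.

In kind, the step is an addition of a carbon radical to the methylene end of an alkene that bears a carbonyl group.

The forecaster reasoned that the step would be clearly exothermic, so the transition state should be early, with a long forming bond. The forecaster expected polar charge transfer from radical to alkene to keep that length close to the one for additions to plain alkenes. On the barrier, the forecaster reasoned that the partners would bind weakly below the separated species. That binding would add to the electronic climb. It also expected the tightening of soft intermolecular modes to add some free energy.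

Now turn to the computed geometry, which shows C2-C7 of length 2.34 Å at the saddle. The guess of 2.31 Å for C2-C7 lay 0.03 Å too short. The alkene bond, across the three structures, shows C2-C8 at 1.32 Å at the reactant end of the path, then a C2-C8 distance of 1.34 Å in the transition state, then a C2-C8 distance of 1.48 Å at the path's end.

For the energies, values are gas-phase free energy (low modes treated after Grimme, 298 K, 1 atm), counted from the partners' complex. OrbMol v2 (a neural network potential) produced both energies and geometries.

This addition has a barrier that comes to 6.7 kcal/mol. The blind forecast of 8.0 kcal/mol for the barrier came out 1.3 kcal/mol too high. For the step as a whole, the calculation returns a -23.2 kcal/mol reaction energy between the path's two minima. Only one starting conformer and arrangement of the partners was followed. The potential approximates ωB97M-V with def2-TZVPD.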